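`COC(=O)C[C:2]#[N+:4][S-:8].CC(=O)O[CH:5]=[CH2:6]`

The three-atom unit C2, N4, S8 of `COC(=O)C[C:2]#[N+:4][S-:8]` has a carbon at one end, C2, bearing a methylene group with an ester beyond it, and at the other end a sulfur, S8, with a formal negative charge; N4 carries the formal positive charge. Its partner is an alkene with two different ends: C6 is a bare methylene, and C5 bears the one group that varies. That group is acetoxy in `[CH2:6]=[CH:5]OC(C)=O` and methylthio in `[CH2:6]=[CH:5]SC`, attached to C5 through oxygen and through sulfur respectively. Two new bonds form, C2-C5 and S8-C6, while C5-C6 drops to a single bond and the triple bond C2-N4 becomes a double bond as drawn. The varied group thus stands directly on a reacting atom, one that gains a bond.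

From these structures the forecaster reasoned that each group would push lone-pair density into the alkene. It thought the barrier should depend mainly on how far each group raises the occupied frontier level of the alkene. The sulfur lone pair was expected to sit higher and to be more polarizable than that of an ester oxygen. The forecaster argued that the acetoxy oxygen would share its lone pair with the adjoining carbonyl. The forecaster concluded that the methylthio member would have the lower barrier, and it guessed a definite size for the gap.

Barriers are counted from the separated molecules; unless something else is named they are given in electronic energy, in the gas phase, at ωB97M-V/def2-TZVP//B3LYP-D3(BJ)/def2-SVP. On the order of the two members, the blind forecast that the methylthio member would have the lower barrier does not hold: the barrier in electronic energy above the separated molecules at ωB97M-V/def2-TZVP//B3LYP-D3(BJ)/def2-SVP in the gas phase for the methylthio member, 9.2 kcal/mol, is higher than that for the acetoxy member, 6.2 kcal/mol. The blind forecast of 2.5 kcal/mol for the gap by which the methylthio member would lie below the other, both barriers taken in electronic energy above the separated molecules at ωB97M-V/def2-TZVP//B3LYP-D3(BJ)/def2-SVP in the gas phase, came out 5.5 kcal/mol too large. Read from the methylthio member to the acetoxy member, the barrier in electronic energy above the separated molecules at ωB97M-V/def2-TZVP//B3LYP-D3(BJ)/def2-SVP in the gas phase of the acetoxy member lies 3.0 kcal/mol below that of the methylthio member.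

What happens at the two transition states? Bond orders are Wiberg bond orders in the IAO basis and charges are IAO charges, at B3LYP-D3(BJ)/def2-SVP. The transition state is early in both members. The bond to ask about now is C2-C5, the new bond at the carbon that carries the group; its partner is S8-C6 at the methylene end. At the transition state of the acetoxy member, C2-C5 and S8-C6 are about equally far along. S8-C6 and C2-C5 are about equally far along at the transition state of the methylthio member. Across the pair, the two members are about the same in the mean share of their change in bond order that the two forming bonds have made, the charge on C2 and the synchronicity, all at the transition state.

Next come the charges on the other reacting atoms, beginning with the carbon that carries the group. The charge on C5 at the transition state of the acetoxy member, 0.01 e, is more positive than that at the transition state of the methylthio member, -0.28 e. On the other alkene carbon the calculation has C6 with a charge of -0.30 e at the transition state of the acetoxy member and C6 with a charge of -0.28 e at the transition state of the methylthio member. At the sulfur terminus, the charge on S8 at the transition state of the methylthio member, 0.02 e, is more negative than that at the transition state of the acetoxy member, 0.05 e.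

Where does the step end? The reaction energy in electronic energy between the separate, relaxed molecules of the two sides at ωB97M-V/def2-TZVP//B3LYP-D3(BJ)/def2-SVP in the gas phase for the methylthio member, -54.7 kcal/mol, and that for the acetoxy member, -55.0 kcal/mol, are about the same. One further pair of barriers remains. The barrier in electronic energy above the separated molecules at B3LYP-D3(BJ)/def2-SVP in the gas phase for the methylthio member, 3.4 kcal/mol, is higher than that for the acetoxy member, 0.7 kcal/mol.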